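`C1CC1[C:1]#[N+:6][O-:4].COC[C:7]#[CH:9]>>COC[c:7]1[c:1](C2CC2)[n:6][o:4][cH:9]1`

`C[C:1]#[N+:6][O-:4].COC[C:7]#[CH:9]>>COC[c:7]1[c:1](C)[n:6][o:4][cH:9]1`

The two reactions drawn here belong to one class: read from left to right, each is a 1,3-dipolar cycloaddition of a nitrile oxide to an alkyne.

What stays the same in both: the alkyne partner, methyl propargyl ether, a terminal alkyne with a methoxymethyl group on C7 and a hydrogen on C9. Also the same is the reacting core of the other partner, a nitrile oxide: the chain C1, N6, O4, with C1 triple-bonded to N6, a formal plus charge on N6 and a formal minus charge on O4. Two new bonds form in both reactions, C1-C7 and O4-C9, and they close a ring of five atoms: C1, N6, O4, C9, C7. No bond breaks. C1-N6 and C7-C9 are triple bonds in the reactants and ring bonds in the product.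

Now the one change. The group on C1 is a three-membered carbon ring in the cyclopropyl member and a methyl group in the methyl member. Note for later: it sits directly on an atom that gains a bond, and none of its own bonds form or break. Each product is an isoxazole, with O4 bonded to N6, the hydrogen still on C9, the methoxymethyl group on C7 and the varied group on C1.

Both kinds of energy rest on the geometries computed at B3LYP-D3(BJ)/def2-SVP, and the harmonic frequencies are computed there too; all barriers here come from one level, B3LYP-D3(BJ)/def2-SVP, in the gas phase; a barrier means, for both members, the height above the separated molecules; gaps of 1.0 kcal/mol or less are left uncalled; the free energies are for 298.15 K, each molecule taken as an ideal gas at 1 atm; at the saddle point the two molecules move as one: of two molecules' translation and rotation only one molecule's is left, and the free energy counts that loss where the electronic energy does not.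

The cyclopropyl member's barrier stands at 9.5 kcal/mol and the methyl member's at 9.0 kcal/mol in electronic energy: the two lie 0.5 kcal/mol apart, too close to call.

The barriers in free energy are 22.5 kcal/mol for the cyclopropyl member and 21.4 kcal/mol for the methyl member; the gap is 1.1 kcal/mol, and the lower barrier is the methyl member's.

The barriers move by +13.0 kcal/mol for the cyclopropyl member and by +12.4 kcal/mol for the methyl member between electronic energy and free energy; the gap, the methyl member's barrier less the cyclopropyl member's, goes from -0.5 kcal/mol to -1.1 kcal/mol: a move of 0.6 kcal/mol.

For the 244 pairs counted in this class, which 171 reactions make up, the sizes of the moves have these medians: 12.2 kcal/mol for a barrier, 0.6 kcal/mol for a gap; for eight of ten gaps the move is 1.3 kcal/mol or less; of the 130 pairs with a called gap in electronic energy the order is the same in free energy for 106, the other way round for 1 and too close to call for 23; this pair is one of those counted.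

Where a further pair of the class comes in, take the gap in electronic energy as the estimate of the gap in free energy, usually to within 1.3 kcal/mol; against a gap's 0.6 kcal/mol, a barrier's own median move is 12.2 kcal/mol: twice as much or more; what is counted is what the change of the kind of energy does to a pair's gap, not the error of the harmonic treatment.

This pair's gap moves by 0.6 kcal/mol, within the allowance of 1.3 kcal/mol; in electronic energy the two are too close to call; in free energy the methyl member has the lower barrier.

How often such an estimate holds was counted on some computed cases of the class; for further cases it may hold less often.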